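Two neighbouring ring carbons matter here, and the drawing says what sits on them: `COC(=O)O[C:4]1=[CH:7][CH:9]=[CH:6][C@H:3]1[SiH3:5]>>COC(=O)O[C@:4]1([SiH3:5])[CH:7]=[CH:9][CH:6]=[CH:3]1`. On the left, C3 is a saturated ring carbon holding the silyl group and one hydrogen. Its neighbour C4 is an alkene carbon holding the carbonate oxygen. On the right, C4 holds both the silyl group and the carbonate oxygen, and C3 is an alkene carbon with one hydrogen.

As drawn, from left to right, this step is a [1,5]-sigmatropic shift of a silyl group around a cyclopentadiene ring.

The Si5-C4 bond forms and the Si5-C3 bond breaks. C3-C6 rises to a double bond, C7-C9 rises to a double bond, C4-C7 drops to a single bond and C9-C6 drops to a single bond.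

The forecaster reasoned that silicon should move easily, since its large diffuse orbitals could overlap both ring carbons at once. It expected some added cost in the barrier from delivering silicon onto a carbon already bearing oxygen. The forecaster argued that the product would give up the conjugation of the oxygen lone pair with the diene. It expected a further penalty from forcing the silyl group and the carbonate oxygen onto one carbon. The product should therefore lie above the reactant.

To put numbers on the step, energies are given in electronic energy at ωB97M-V/def2-TZVP//B3LYP-D3(BJ)/def2-SVP in the gas phase, unless something else is named, and a barrier is counted from the reactant at its lowest located minimum. The calculation gives a 14.6 kcal/mol barrier in electronic energy above the reactant at its lowest located minimum at ωB97M-V/def2-TZVP//B3LYP-D3(BJ)/def2-SVP in the gas phase. The blind forecast of 16.0 kcal/mol for the barrier in electronic energy above the reactant at its lowest located minimum at ωB97M-V/def2-TZVP//B3LYP-D3(BJ)/def2-SVP in the gas phase was 1.4 kcal/mol too high, which counts as a hit.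

The same saddle point can be priced in other kinds of energy. Zero-point energy comes first, and going from electronic energy to electronic energy with zero-point energy at B3LYP-D3(BJ)/def2-SVP in the gas phase moves the barrier, counted from the reactant at its lowest located minimum, by 0.1 kcal/mol, which counts as about the same. That leaves a 14.5 kcal/mol barrier in electronic energy with zero-point energy above the reactant at its lowest located minimum at ωB97M-V/def2-TZVP//B3LYP-D3(BJ)/def2-SVP in the gas phase. Enthalpy is the next kind, and going from electronic energy to enthalpy at B3LYP-D3(BJ)/def2-SVP in the gas phase moves the barrier, counted from the reactant at its lowest located minimum, by 0.7 kcal/mol, which counts as about the same. Its figure is a 13.9 kcal/mol barrier in enthalpy above the reactant at its lowest located minimum at ωB97M-V/def2-TZVP//B3LYP-D3(BJ)/def2-SVP in the gas phase. Going from electronic energy to free energy (harmonic, 1 atm) at B3LYP-D3(BJ)/def2-SVP in the gas phase raises the barrier, counted from the reactant at its lowest located minimum, by 1.3 kcal/mol. This harmonic treatment yields a 15.9 kcal/mol barrier in free energy (harmonic, 1 atm) above the reactant at its lowest located minimum at ωB97M-V/def2-TZVP//B3LYP-D3(BJ)/def2-SVP in the gas phase. Treating the low modes after Grimme brings a 15.4 kcal/mol barrier in free energy (low modes after Grimme, 1 atm) above the reactant at its lowest located minimum at ωB97M-V/def2-TZVP//B3LYP-D3(BJ)/def2-SVP in the gas phase. Going from electronic energy to free energy (low modes after Grimme, 1 atm) at B3LYP-D3(BJ)/def2-SVP in the gas phase moves the barrier, counted from the reactant at its lowest located minimum, by 0.8 kcal/mol, which counts as about the same.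

The standard state of a dissolved species is a fixed reference concentration, the molar scale, in place of the reference pressure used for a gas. On that scale the harmonic figure is a 15.9 kcal/mol barrier in free energy (harmonic, 1 M) above the reactant at its lowest located minimum at ωB97M-V/def2-TZVP//B3LYP-D3(BJ)/def2-SVP in the gas phase. With the Grimme treatment the figure is a 15.4 kcal/mol barrier in free energy (low modes after Grimme, 1 M) above the reactant at its lowest located minimum at ωB97M-V/def2-TZVP//B3LYP-D3(BJ)/def2-SVP in the gas phase.

The count can also start elsewhere. From the minimum at the reactant end of the path, the step costs a 14.6 kcal/mol barrier in electronic energy above the minimum at the reactant end of the path at ωB97M-V/def2-TZVP//B3LYP-D3(BJ)/def2-SVP in the gas phase.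

Now to where the step leads. The path ends at a reaction energy of 6.7 kcal/mol in electronic energy between the minima at the two ends of the path at ωB97M-V/def2-TZVP//B3LYP-D3(BJ)/def2-SVP in the gas phase. The relaxed molecules give a reaction energy of 6.7 kcal/mol in electronic energy between the separate, relaxed molecules of the two sides at ωB97M-V/def2-TZVP//B3LYP-D3(BJ)/def2-SVP in the gas phase. The geometry method gives a reaction energy of 8.2 kcal/mol in electronic energy between the minima at the two ends of the path at B3LYP-D3(BJ)/def2-SVP in the gas phase. The blind forecast of 4.0 kcal/mol for the reaction energy in electronic energy between the separate, relaxed molecules of the two sides at ωB97M-V/def2-TZVP//B3LYP-D3(BJ)/def2-SVP in the gas phase was 2.7 kcal/mol too low.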